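I put the step in front of me: `O=C1C2C(C=C(OC=2)[CH:5]=[CH2:7])=CC(=O)[C@@]1(OC(=O)/C=C/C(=C/[C@@H](C)CCCC)C)C.[C:9](#[N+:4][O-:8])c1ccc(cc1)F>>C(CCC)[C@H](C)/C=C(C)/C=C/C(O[C@@]1(C(C2=COC(=CC2=CC1=O)[C@@H:5]1[CH2:7][C:9](c2ccc(cc2)F)=[N:4][O:8]1)=O)C)=O`.

The forecaster thought that conjugation with the ring framework would make the vinyl group more reactive than a simple alkene. It reasoned that the frontier gap would narrow. It reasoned that charge or radical character at C5 would spread into the ring. The forecaster argued that this conjugation should lower the barrier of a parent nitrile oxide addition. It also reasoned that attraction between the flat fluorophenyl nitrile oxide and the large substrate would hold the partners together and add height back to the barrier. Weighing these two effects, one against the other, the forecaster concluded on a single figure.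

I read the drawing myself now. C7 is the terminal methylene of the vinyl group. C5 is the internal carbon, bonded to the ring. C9 is the nitrile oxide carbon and bears the fluorophenyl ring. N4 links C9 to O8. C7-C9 forms. C5-O8 forms. C7-C5 drops to a single bond. C9 and N4 are drawn with a triple bond in the reactant and a double bond in the product.

Two distances remain to think about. The forecaster expected C7-C9 to be the shorter contact at the saddle point. It reasoned that C5-O8 would be the longer one because oxygen would close at the more substituted carbon, which conjugation should stabilise.

I name the step and turn to the calculation. The reaction is a cycloaddition of a nitrile oxide to a terminal alkene. Both geometries and energies were obtained with a neural network potential named OrbMol v2. The potential was built to copy ωB97M-V with def2-TZVPD. A small network trained on like steps at the potential's target DFT level corrected geometries and energies alike. The measure is gas-phase electronic energy, from the complex of both partners.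

How high is the step? The calculation arrives at an activation barrier of 24.0 kcal/mol. The blind guess of 14.0 kcal/mol for the barrier came out 10.0 kcal/mol too low. One conformer and arrangement of the partners was followed, and a lower one is not ruled out.

Next comes a -33.2 kcal/mol reaction energy between the two end minima.

I go to the saddle point and commit to the bonds one at a time. Bond orders (Wiberg) and charges are from GFN2-xTB. The two new bonds show a C7-C9 bond order of 0.28 at the transition state and a C5-O8 bond order of 0.16. The bonds present in the reactants show a C7-C5 bond order of 1.62, a C9-N4 bond order of 2.05 and an N4-O8 bond order of 1.40.

Now the distances, carbon-carbon bond to begin with. The product has a C7-C9 length of 1.51 Å at the product end. The saddle point has C7-C9 at 2.13 Å. The guess of 2.20 Å for C7-C9 was 0.07 Å too long.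

Then I take the carbon-oxygen bond. The product shows C5-O8 measuring 1.45 Å at the end of the path. The saddle point shows C5-O8 measuring 2.33 Å. The forecast of 2.42 Å for C5-O8 came out 0.09 Å too long.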